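The forecaster could see the structures and the bonds that change, and it could see no number from any calculation. The step is drawn as `c1([C@@]2(C[C@H]2[C@H]2CCC[N:5]2CCC[CH2:4][Br:3])C(=O)N(CC)CC)ccccc1>>c1([C@@]2(C[C@H]2[C@@H]2[N+:5]3(CCC[CH2:4]3)CCC2)C(N(CC)CC)=O)ccccc1.[Br-:3]`. In kind, the step is a displacement of bromide by an amine of the same chain, which closes a ring. In the reactant N5 carries a chain of four carbons whose terminal carbon C4 bears Br3. In the product N5 bears a formal positive charge and is bonded to C4, and Br3 is a bromide anion. N5-C4 forms and C4-Br3 breaks.

What should set the height of the barrier? The forecaster reasoned that two neutral groups would become a cation and an anion. It reasoned that nothing in the gas phase would solvate those developing charges. The forecaster thought the tertiary amine a strong nucleophile and bromide a good leaving group. It judged C4 an open methylene that should ease the attack. It also thought that a ring closure would need no encounter between separate partners. Against this, the forecaster reasoned that the four-carbon tether would not easily allow a collinear approach of N5, C4 and Br3. It expected some angular distortion to appear at the saddle point. From this balance the forecaster inferred a value for the barrier.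

What should the two changing bonds look like at the transition state? The forecaster expected a late transition state, because much of the carbon-bromine stretching would be needed before the ion pair attracted strongly enough to pay for it. It expected C4-Br3 to be clearly stretched. It expected N5-C4 to be fairly well formed and to remain clearly longer than in the product.

The height comes first.

The source of both geometries and energies is OrbMol v2, a neural network potential.

Counting starts at the reactant-side minimum, in gas-phase electronic energy. The calculation gives the step a barrier of 24.3 kcal/mol, and the blind guess of 24.0 kcal/mol for the barrier lies 0.3 kcal/mol under the calculated value. For the step as a whole, it records a reaction energy of 1.2 kcal/mol between the minima at either end, the products lying together as an ion pair. One starting conformer underlies the barrier.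

Now the new bond. The Wiberg bond orders were computed with GFN2-xTB. The saddle point shows N5-C4 of length 2.05 Å at the saddle. The forecast of 2.05 Å for N5-C4 is exactly the calculated value. The same structure carries an N5-C4 bond order of 0.34. For comparison, the product has N5-C4 measuring 1.52 Å at the product end of the path.

That leaves the bond to bromine. In the reactant the computation shows C4-Br3 at 1.95 Å at the path's start. The saddle point carries a C4-Br3 bond order of 0.54 at the transition state. The optimised structure there has C4-Br3 measuring 2.51 Å at the saddle point; the forecast of 2.55 Å for C4-Br3 is 0.04 Å longer than the calculated value. The potential was trained to match ωB97M-V/def2-TZVPD. The uphill reaction energy belongs to the gas phase. A polar solvent stabilises the ammonium and bromide ions, and there such a ring closure runs downhill.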